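`C[S@@:3](=[O:7])[C:2](C)(CCC(=O)C(F)(F)F)[CH3:5]`

The structures as drawn put a methyl group and the oxygen O7 on the sulfur S3, and S3 stands on C2: `C[S@@:3](=[O:7])[C:2](C)(CCC(=O)C(F)(F)F)[CH3:5]>>C[S:3][OH:7].C[C:2](CCC(=O)C(F)(F)F)=[CH2:5]`. As drawn, from left to right, this step is a sulfoxide syn elimination. In the reactant, C2 bears S3 and three carbon groups: a methyl group, the methyl carbon C5 that carries H5, and a chain of two methylene units ending at a ketone carbonyl, whose carbon holds a trifluoromethyl group. S3 is drawn with a defined configuration. The path from O7 to C5 runs through S3 and C2. H5 leaves C5 and passes to O7, where the H5-O7 bond forms. The H5-C5 bond breaks, and the C2-S3 bond breaks. C5-C2 rises to a double bond. The sulfur-oxygen bond is drawn double on the left and single on the right. Two molecules stand on the right. In `C[S:3][OH:7]`, S3 lies between the methyl group and O7, and the former H5 sits on O7. In `[CH2:5]=[C:2](C)CCC(=O)C(F)(F)F`, C5 is a methylene end, and C2 carries the methyl group and the ketone chain.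

Every barrier is taken from the reactant at its lowest located minimum; barriers are told in electronic energy, at B3LYP-D3(BJ)/def2-SVP; the geometries are those optimised in the gas phase, and a solvent model enters by single-point energies on them. From the gas phase to a conductor-like polarizable continuum model of acetonitrile this step's barrier goes from 22.3 kcal/mol to 24.0 kcal/mol; the shift with the change of medium is +1.7 kcal/mol. Among the steps counted for the class, 127 in all, the barrier shifts by a median of +2.0 kcal/mol, in eight of ten steps by +0.8 kcal/mol to +3.0 kcal/mol; this step is one of the counted; it lies within that span. If a further step of this class is in question, add 2.0 kcal/mol to its barrier in the gas phase to estimate the one in the conductor-like model of acetonitrile, in most cases within 1.2 kcal/mol, the span's greatest distance from the median; what the margin covers is the shift's spread among the counted steps, not a model's error; with 1.2 kcal/mol of margin on 2.0 kcal/mol, eight cases of ten share the sign of the shift, while its size runs from +0.8 kcal/mol to +3.0 kcal/mol: which way is settled, how far is not. For the step at hand, 22.3 kcal/mol plus 2.0 kcal/mol gives 24.3 kcal/mol; the calculation in the conductor-like model of acetonitrile gives 24.0 kcal/mol, a distance of 0.3 kcal/mol, inside the margin; without the 2.0 kcal/mol of the rule the gap is 1.7 kcal/mol.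

How often such an estimate holds was counted on some computed cases of the class; for further cases it may hold less often.

On the same geometries the more reliable ωB97M-V/def2-TZVP gives this step a gas-phase barrier of 34.6 kcal/mol.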